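The drawing `COC[N:2]=[N+:8]=[N-:6].Clc1cccc([C:9]#[CH:4])c1>>COC[n:2]1[n:8][n:6][cH:4][c:9]1-c1cccc(Cl)c1` shows which groups stand at the reacting atoms: N2 carries the methoxymethyl group, C9 carries the chlorophenyl ring, and C4 carries a hydrogen. N6 stands at the open end of the chain of three nitrogens and carries no group, and N8 sits in the middle of that chain. As drawn, from left to right, this step is a 1,3-dipolar cycloaddition of an azide to an alkyne. Partner A is `COC[N:2]=[N+:8]=[N-:6]`, which bears N2, N6 and N8, and partner B is `[CH:4]#[C:9]c1cccc(Cl)c1`, which bears C4 and C9. Two bonds form, N2-C9 and N6-C4. The product holds a ring of five atoms, with the methoxymethyl group and the chlorophenyl ring on neighbouring ring atoms. N2-N8, N8-N6 and C9-C4 all stay in that ring.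

The forecaster reasoned that the alkyne would have to bend and the azide would have to leave its straight line before the bonding grew strong. That cost was expected to set the height of the barrier. From the structures one would expect both forming bonds to be long at the saddle point. The forecaster judged that N6-C4 joined two unencumbered atoms. N2-C9 was thought to lag because each of its atoms bore a group. N6 should act as the more electrophilic end of the azide. N6-C4 should therefore be shorter than N2-C9 and further along in bond order.

Now the saddle point itself. The calculation locates it with a single imaginary frequency of 435i cm-1. The optimised structure has lengths of 2.23 Å for N2-C9 and 2.12 Å for N6-C4 at the transition state. The forecast of 2.30 Å for N2-C9 is 0.07 Å longer than the calculated value and counts as a hit. The forecast of 2.15 Å for N6-C4 is 0.03 Å longer than the calculated value and counts as a hit. For scale, the finished ring has N2-C9 measuring 1.37 Å at the product end of the path and N6-C4 measuring 1.36 Å.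

How far has each bond come? The bond orders are of Wiberg's kind, in the IAO basis and the charges are IAO charges, at B3LYP-D3(BJ)/def2-SVP. In these terms, the bond order of N2-C9 at the transition state, 0.25, is smaller than that of N6-C4, 0.33. N2-C9 has covered 20% of the way to its product bond order at the transition state, and N6-C4 has covered 24% of the way to its product bond order. The blind forecast that N6-C4 would be further along than N2-C9 at the transition state does not hold: N6-C4 and N2-C9 are about equally far along at the transition state. The two forming bonds have made 22% of their change in bond order on average at the transition state, and the transition state is early. Along the path the bonds change in one stage. Within the partners the same structure has an N2-N8 bond order of 1.45 at the transition state, an N8-N6 bond order of 2.12 and a C9-C4 bond order of 2.49.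

Does either partner give electrons to the other? The charges come to a net charge of 0.01 e on partner A at the transition state and a net charge of -0.01 e on partner B at the transition state. The frontier orbitals offer no single direction either way: the gap from the HOMO of partner A to the LUMO of partner B at B3LYP-D3(BJ)/def2-SVP, 5.9 eV, and the gap from the HOMO of partner B to the LUMO of partner A at B3LYP-D3(BJ)/def2-SVP, 5.9 eV, are about the same.

What does it cost to bring each partner into shape? For the energies, what follows is free energy (harmonic, 1 atm) at ωB97M-V/def2-TZVP on geometries from B3LYP-D3(BJ)/def2-SVP in the gas phase, with each barrier counted from the complex of the two partners, wherever nothing else is named. The electronic distortion energy of partner A at B3LYP-D3(BJ)/def2-SVP in the gas phase, 19.0 kcal/mol, is larger than that of partner B, 8.4 kcal/mol. The 19.0 kcal/mol of electronic energy to distort partner A, the 8.4 kcal/mol of electronic energy to distort partner B and the electronic interaction energy of -15.5 kcal/mol between them add up to the barrier of 11.9 kcal/mol in electronic energy above the separated molecules at B3LYP-D3(BJ)/def2-SVP in the gas phase.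

How high is the step? The calculation gives a barrier of 24.7 kcal/mol in free energy (harmonic, 1 atm) above the complex of the two partners at ωB97M-V/def2-TZVP//B3LYP-D3(BJ)/def2-SVP in the gas phase. The blind forecast of 25.0 kcal/mol for the barrier in free energy (harmonic, 1 atm) above the complex of the two partners at ωB97M-V/def2-TZVP//B3LYP-D3(BJ)/def2-SVP in the gas phase lies 0.3 kcal/mol over the calculated value and counts as a hit. Where does the step end? The ring forms with a reaction energy of -59.6 kcal/mol in free energy (harmonic, 1 atm) between the minima at the two ends of the path at ωB97M-V/def2-TZVP//B3LYP-D3(BJ)/def2-SVP in the gas phase.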